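The methoxy member: `C/[N+:8]([CH2-:6])=[CH:4]\[C:5](C)=O.CO[C:9]#[CH:2]>>CO[C:9]1=[CH:2][CH2:6][N:8](C)[C@@H:4]1[C:5](C)=O`

The 3-pyridyl member: `C/[N+:8]([CH2-:6])=[CH:4]\[C:5](C)=O.c1cncc([C:9]#[CH:2])c1>>C[N:8]1[CH2:6][CH:2]=[C:9](c2cccnc2)[C@@H:4]1[C:5](C)=O`

The two reactions shown share their class: either one, taken from left to right as drawn, is a 1,3-dipolar cycloaddition of an azomethine ylide to an alkyne.

One change separates the two: the methoxy member has a methoxy group on C9, bonded through its oxygen, and the 3-pyridyl member has a 3-pyridyl group there, bonded through a ring carbon.

Left-hand side, for both members: the azomethine ylide and an alkyne, as two separate molecules. In the ylide, N8 carries a methyl group and a formal plus charge, C6 is a methylene end with a formal minus charge, and a double bond joins N8 to C4, which bears an acetyl group. The alkyne is terminal: the triple bond is C9-C2, with hydrogen on C2 and the varied group on C9.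

Right-hand side, for both members: one molecule, a five-membered ring holding one nitrogen. Its ring atoms run N8, C4, C9, C2, C6 and back to N8.

Two bonds are new: C4-C9 forms and C6-C2 forms. Nothing breaks outright as drawn. C9-C2 is a double bond on the right-hand side, N8 and C4 are joined by a single bond, and both formal charges are gone.

The varied group sits directly on an atom whose bonds change, on each side: on the left on the alkyne carbon C9, on the right on the ring carbon C9, which holds the new bond C4-C9 and the double bond C9-C2.

Two reaction energies within 1.0 kcal/mol of each other are too close to call; otherwise the more negative one is named as the lower; for both members the reaction energy is taken between the separate, relaxed molecules of the two sides, right-hand side less left-hand side; structures are not part of the comparison: reactants and products are the gas-phase ones in both media; the reaction energies compared are electronic ones, from the single level B3LYP-D3(BJ)/def2-SVP.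

Taken in the gas phase, the reaction energy is -79.4 kcal/mol in the methoxy member's case and -72.4 kcal/mol in the 3-pyridyl member's: a difference of 7.0 kcal/mol, and the methoxy member lies lower.

In a conductor-like polarizable continuum model of toluene the reaction energy of the methoxy member is -76.6 kcal/mol and that of the 3-pyridyl member -69.8 kcal/mol, so that the methoxy member lies 6.8 kcal/mol lower.

The 3-pyridyl member's reaction energy less the methoxy member's equals the energy of an exchange on paper, in which the 3-pyridyl member's reaction runs forwards and the methoxy member's backwards.

The shifts from the gas phase to the conductor-like model of toluene are +2.8 kcal/mol (the methoxy member) and +2.6 kcal/mol (the 3-pyridyl member): the difference goes from +7.0 kcal/mol to +6.8 kcal/mol, a change of 0.2 kcal/mol.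

For 545 pairs from 374 reactions of the class, the median sizes are 2.3 kcal/mol for the shift of a reaction energy and 0.4 kcal/mol for the change of a difference; in eight pairs out of ten the change stays at 0.8 kcal/mol or less; ranking is possible in the gas phase for 468 pairs: in the conductor-like model of toluene the ranking comes out the same in 462, opposite in none, too close to call in 6; this pair is part of that count.

On a further pair from this class, take the difference in the conductor-like model of toluene to be its value in the gas phase: within 0.8 kcal/mol of that value eight times out of ten; in 462 of the 468 ranked pairs the lower member stays the same; single reaction energies are shifted at least twice as much, 2.3 kcal/mol against 0.4 kcal/mol in the median; what is measured is the change of medium, not the error of the continuum model.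

This pair: a change of 0.2 kcal/mol in the difference, within the 0.8 kcal/mol that covers eight pairs in ten; and the methoxy member keeps the lower reaction energy from the gas phase to the conductor-like model of toluene.

How often such an estimate holds was counted on some computed cases of the class; for further cases it may hold less often.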